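What has to happen to the three-membered ring of `[H]/N=[C:8]1\[NH:1][C:3]1(C=C)/[CH:9]=N/[H]` for the open chain `[H]/N=[CH:9]/[C:8](=N)/[C:3](C=C)=[N:1]\[H]` to come out of it? Read the drawn structures side by side. In the reactant, N1, C3 and C8 make up the ring. C8 carries an imine nitrogen outside the ring, and C3 carries a vinyl group and the aldimine carbon C9. In the product, C9 is bonded to C8, and N1 is bonded to C3 alone. So C8-C9 forms, C3-C9 breaks and C8-N1 breaks, while C3-N1 rises to a double bond. The four atoms N1, C3, C8 and C9 are the whole of the reacting ring at the saddle point.

A sceptic wants distances before anything else. How far apart are these atoms at the saddle point? The calculation gives 2.17 Å for C8-C9 and 1.86 Å for C3-C9 and 2.43 Å for C8-N1 at the transition state.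

Lengths of different kinds of bond are awkward to set against each other, and a common measure is needed: the bond orders are of Wiberg's kind, in the IAO basis and the charges are IAO charges, at B3LYP-D3(BJ)/def2-SVP on the data set's geometries. On that measure the calculation finds C8-C9 with a bond order of 0.27 at the transition state, C3-C9 with a bond order of 0.46 and C8-N1 with a bond order of 0.29. What of the bond that is kept? The calculation shows C3-N1 with a bond order of 1.44.

How far has each bond come, as a share of its own change between reactant and product? For the ring bond to nitrogen, C8-N1 has made 77% of its change in bond order. For the two bonds of the aldimine carbon, C3-C9 has made 54% of its change in bond order, and C8-C9 has made 26% of its change in bond order. On the two bonds at C8: at the transition state, C8-C9 is less advanced than C8-N1. Which side does this saddle point look like? By the calculation, on average the three forming and breaking bonds stand at 52% of their change in bond order at the transition state, and the transition state is central.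

Does the opened ring leave charge on its atoms? The calculation puts N1 with a charge of -0.58 e at the transition state and C8 with a charge of 0.18 e.

Only now does the question of height make sense, and it needs a convention: unless something else is named, an energy here is an electronic energy at B3LYP-D3/TZVP in the gas phase, and a barrier is counted from the reactant as the data set optimised it on its own. The RGD1 data set gives the energies, at B3LYP-D3/TZVP; ours, on the set's geometries, are the bond orders and charges, at B3LYP-D3(BJ)/def2-SVP; the set assigned the saddle point to this reaction with a trained classifier, and it reports no path followed from it at a DFT level. How high is the climb? The calculation gives a barrier in electronic energy at B3LYP-D3/TZVP in the gas phase (above the reactant as the data set optimised it on its own) that comes to 62.8 kcal/mol. How do the two sides compare? The calculation gives a reaction energy of -21.8 kcal/mol in electronic energy at B3LYP-D3/TZVP in the gas phase (between the molecules of the two sides, each as the data set optimised it on its own). And the way back, closing the ring again? For that the calculation gives an 84.5 kcal/mol reverse barrier in electronic energy at B3LYP-D3/TZVP in the gas phase (above the product as the data set optimised it on its own).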